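Which groups sit on the reacting atoms? The reactant is `C[C:4](=[O:5])/[CH:3]=[CH:7]\[O:6][SiH2:8]c1ccco1`. C4 is a carbonyl carbon: it bears a methyl group, is double-bonded to O5 and is joined to C3. C3 and C7 are the two alkene carbons, and each carries one hydrogen. C7 bears O6, and O6 is bonded to Si8. Si8 carries two hydrogens and a furan ring, attached at the ring carbon next to the ring oxygen. As drawn, C4 and O6 stand cis across the double bond C3-C7.

What links the two oxygens? O5 and O6 are the ends of one chain of five atoms, O5, C4, C3, C7, O6, with three carbons between them. Si8 is bonded to O6 at one end of that chain, and O5 at the other end has no bond to silicon.

What does the reaction do to that chain? Drawn whole, it is `C[C:4](=[O:5])/[CH:3]=[CH:7]\[O:6][SiH2:8]c1ccco1>>C/[C:4]([O:5][SiH2:8]c1ccco1)=[CH:3]/[CH:7]=[O:6]`. Si8 passes from O6 to O5: O5-Si8 forms and O6-Si8 breaks. C4-C3 rises to a double bond and C7-O6 rises to a double bond. O5-C4 drops to a single bond and C3-C7 drops to a single bond. In the product, O5 and C7 stand cis across the double bond C4-C3.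

What stays as it was? The methyl group, the furan ring and the two hydrogens on silicon keep all their bonds. Counted along the chain, each side has one carbon-oxygen double bond, one carbon-carbon double bond and one bond from oxygen to silicon. The carbonyl group is a ketone in the reactant and an aldehyde in the product.

How high is the barrier to this transfer of Si8? No structure was relaxed in a solvent: each number there rests on single points at the gas-phase geometries and is set against the gas phase; energies are electronic, at B3LYP-D3(BJ)/def2-SVP, the barrier counted from the minimum at the reactant end of the path; 0.5 kcal/mol or less counts as about the same. The calculation finds a barrier of 5.6 kcal/mol in the gas phase for the transfer. In the conductor-like model acetonitrile lowers the barrier by 1.7 kcal/mol and toluene lowers it by 0.9 kcal/mol. In SMD acetonitrile lowers the barrier by 2.1 kcal/mol and toluene lowers it by 1.0 kcal/mol. Which of the two continuum models is used, the conductor-like one or SMD, moves the barrier by no more than 0.5 kcal/mol for either solvent.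

Which atoms take part in the bond changes? By charge is meant the IAO charge. The labelled atoms are, as drawn in the reactant, the carbonyl oxygen O5, the carbonyl carbon C4, the alkene carbons C3 and C7, the oxygen O6 and the silicon Si8, and the bonds that change at them are O5-Si8, O6-Si8, C4-C3, C7-O6, O5-C4 and C3-C7. Signs aside, the labelled atoms bear about as much charge at the transition state as at the reactant end of the path. Take 100 steps computed alike whose labelled atoms bear about as much charge, signs aside, at the transition state: acetonitrile in the conductor-like model lowers the barrier in 46 of them, leaves it about the same in 36 and raises it in 18; this step is among the 46 with the lower barrier; in SMD acetonitrile lowers this step's barrier.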